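`CCC[C:9]1=[C:3](C(F)(F)F)[CH2:7][N:8]=[N:2][CH2:6]1`

The bonds that change, C7-N8 and C6-N2 among them, are read off the labelled reaction: `CCC[C:9]1=[C:3](C(F)(F)F)[CH2:7][N:8]=[N:2][CH2:6]1>>CCC[C:9]([C:3](C(F)(F)F)=[CH2:7])=[CH2:6].[N:8]#[N:2]`. As drawn, from left to right, this step is a retro-Diels-Alder loss of dinitrogen from a 3,6-dihydropyridazine to a diene. The left side holds a single molecule, a six-membered ring of four carbons and two nitrogens. Its ring carries a carbon-carbon double bond between C3 and C9 and a nitrogen-nitrogen double bond between N2 and N8, and the methylene carbons C6 and C7 link these two units. C7-N8 and C6-N2 are the two bonds that break; each is a single bond from a methylene carbon to a nitrogen, and with both gone the ring is open. No bond joins two atoms that were apart on the left side. C7-C3 rises to a double bond, and C9-C6 rises to a double bond. C3-C9 drops to a single bond. N2-N8 rises to a triple bond. The right side holds two molecules: dinitrogen, made of N2 and N8, and an open-chain diene with C6 and C7 as its methylene ends and C3 and C9 as its inner carbons. Each methylene end bears two hydrogens, and neither nitrogen bears any substituent. C3 bears the trifluoromethyl group, and C9 bears the propyl chain. A single level serves throughout, B3LYP-D3(BJ)/def2-SVP in the gas phase, for geometries and harmonic frequencies too; the class is one in which one molecule becomes two; for both reaction energies the reactant side's energy is taken off the product side's: a difference between the separate, relaxed molecules of the two sides. The electronic reaction energy of this step, -28.7 kcal/mol, becomes -32.5 kcal/mol with zero-point energy: the correction amounts to -3.8 kcal/mol. Every vibration keeps some energy even at absolute zero, its zero-point energy; one molecule ends as two, so some vibrations have turned into free motion, and the product side holds less zero-point energy. Over 8,144 computed steps of every class in which one molecule becomes two (up to 24 non-hydrogen atoms), the middle one of the corrections is -3.8 kcal/mol; four in five stay between -5.0 kcal/mol and -2.4 kcal/mol; without a class to go by, the estimate is the electronic reaction energy less 3.8 kcal/mol, give or take 1.4 kcal/mol. The 345 steps counted for this class have their median correction at -4.0 kcal/mol, and four in five of the corrections lie between -4.3 kcal/mol and -3.7 kcal/mol; this step's own correction lies inside that range. For a further step of the class: take 4.0 kcal/mol off its electronic reaction energy to obtain the one with zero-point energy; margin 0.3 kcal/mol, as far as that range reaches from the median; such a margin covers the correction alone and says nothing of how accurate either reaction energy is. On this step the rule by the count of molecules gives -32.5 kcal/mol, which is the computed value to the tenth. The class's rule yields -28.7 kcal/mol less 4.0 kcal/mol, that is -32.7 kcal/mol, and leaves 0.2 kcal/mol to the computed -32.5 kcal/mol: inside the class's margin of 0.3 kcal/mol; on this step the rule by the count of molecules is the closer of the two. This step's electronic reaction energy is better taken from ωB97M-V/def2-TZVP, which on the same geometries gives -34.3 kcal/mol.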